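Notes on one pair, structures first. The diene in both reactions is `CO[C:6]1=[CH:8][CH:1]=[CH:9]C1`: a five-membered ring with a methoxy group on C6, which is one end of the diene, and C9 at the other end, the two joined through the ring methylene. One partner is `[CH2:4]=[CH:7]C=O`, with a formyl group on C7 and a bare methylene end at C4. The other is `[CH2:4]=[CH:7][N+](=O)[O-]`, with a nitro group on C7 and the same methylene end. That is the one change, and it stands directly on a reacting atom: C7 gains a bond to C6. Two bonds form, C6-C7 and C9-C4. C8-C1 rises to a double bond, while C6-C8, C1-C9 and C7-C4 each drop to a single bond. The transition state of each member is exo, with the reacting atoms in a ring of six atoms, and the formyl one is s-cis as well.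

From the structures one would expect both groups to pull charge out of the alkene. The forecaster reasoned that the formyl group would pull moderately through its one carbonyl. It argued that two oxygens on a positively charged nitrogen would draw much harder on C7 and C4. Against a methoxy diene that pull should decide the comparison, because the nitro group should carry the charge building on C7 better than the formyl group could. The forecaster concluded that the nitro member would have the lower barrier, and it guessed a size for the gap between the two.

The level is ωB97M-V/def2-TZVP//B3LYP-D3(BJ)/def2-SVP in the gas phase and the energies are given in electronic energy, unless something else is named; a barrier is counted from the separated molecules. The blind forecast that the nitro member would have the lower barrier holds: the barrier in electronic energy above the separated molecules at ωB97M-V/def2-TZVP//B3LYP-D3(BJ)/def2-SVP in the gas phase for the formyl member, 11.9 kcal/mol, is higher than that for the nitro member, 9.1 kcal/mol. On the size of the gap, the blind forecast of 3.0 kcal/mol for the gap by which the nitro member would lie below the other, both barriers taken in electronic energy above the separated molecules at ωB97M-V/def2-TZVP//B3LYP-D3(BJ)/def2-SVP in the gas phase, came out 0.2 kcal/mol too large, which counts as a hit. In the calculation, the barrier in electronic energy above the separated molecules at ωB97M-V/def2-TZVP//B3LYP-D3(BJ)/def2-SVP in the gas phase of the formyl member lies 2.8 kcal/mol above that of the nitro member. For comparison, the barrier in electronic energy above the separated molecules at B3LYP-D3(BJ)/def2-SVP in the gas phase for the nitro member, 0.1 kcal/mol, is lower than that for the formyl member, 3.5 kcal/mol.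

Now the two transition states. The bond orders are of Wiberg's kind, in the IAO basis and the charges are IAO charges, at B3LYP-D3(BJ)/def2-SVP. The group sits on C7, and the next bond to ask about is C6-C7. In the optimised structures, C6-C7 at the transition state of the formyl member, 2.80 Å, is longer than that bond at the transition state of the nitro member, 2.73 Å. The other forming bond is C9-C4, and C4 stands next to the carbon with the group. The two members are about the same in the C9-C4 distance, the charge on C6 and the charge on C9, all at the transition state.

Which of each member's two new bonds has come further? At the transition state of the formyl member, C9-C4 is further along than C6-C7, and C6-C7 at the transition state of the formyl member, 2.80 Å, is longer than C9-C4, 2.02 Å. C9-C4 is further along than C6-C7 at the transition state of the nitro member, and C6-C7 at the transition state of the nitro member, 2.73 Å, is longer than C9-C4, 2.03 Å. The transition state is early in both members.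

What about charge on the partner's two reacting carbons? Right at the group, the charge on C7 at the transition state of the nitro member, -0.18 e, is more positive than that at the transition state of the formyl member, -0.27 e. At the methylene end the structures carry a charge of -0.22 e on C4 at the transition state of the formyl member and a charge of -0.24 e on C4 at the transition state of the nitro member.

Where does the step end? Between the relaxed molecules, the reaction energy in electronic energy between the separate, relaxed molecules of the two sides at ωB97M-V/def2-TZVP//B3LYP-D3(BJ)/def2-SVP in the gas phase for the nitro member, -30.6 kcal/mol, is lower than that for the formyl member, -26.6 kcal/mol.

Does the C6-C7 distance at the transition state go along with the barrier here?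

In this pair the lower barrier in electronic energy above the separated molecules at ωB97M-V/def2-TZVP//B3LYP-D3(BJ)/def2-SVP in the gas phase goes with the shorter C6-C7 distance at the transition state.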